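What barrier and what reaction energy does the step `O=C1CC[N+:9](=[CH2:7])[N-:1]1.CO[CH:3]=[CH2:6]>>CO[C@H:3]1[CH2:7][N:9]2CCC(=O)[N:1]2[CH2:6]1` have at each level of theory, and how far do the barriers differ from the barrier at the level of the geometry?

Two bonds have to be made, C7-C3 and N1-C6. C7-N9 drops to a single bond, and C3-C6 drops to a single bond. In `[CH2:7]=[N+:9]1CCC(=O)[N-:1]1`, N9 carries the positive formal charge and the double bond to the methylene carbon C7, while N1, next to the carbonyl group, carries the negative formal charge. In `[CH2:6]=[CH:3]OC`, the methoxy group stands on C3, and C6 is the terminal methylene carbon. Both formal charges are gone in `CO[C@H:3]1[CH2:7][N:9]2CCC(=O)[N:1]2[CH2:6]1`, where N1, N9, C7, C3 and C6 make a new five-membered ring that shares both nitrogen atoms with the ring holding the carbonyl group. As drawn, from left to right, this step is a 1,3-dipolar cycloaddition of an azomethine imine to an alkene.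

The saddle point and the minima on both sides were optimised at B3LYP-D3(BJ)/def2-SVP, and the transition state has the endo shape. Every other level enters as a single point on these structures. How high is the barrier at the level of the geometry, and what do the other levels give?

Unless something else is named, barriers are counted from the separated molecules and given in electronic energy, in the gas phase, at B3LYP-D3(BJ)/def2-SVP. The calculation finds an 11.0 kcal/mol barrier at B3LYP-D3(BJ)/def2-SVP in the gas phase, in electronic energy, above the separated molecules. Next in line stands an 18.3 kcal/mol barrier at B3LYP/def2-SVP//B3LYP-D3(BJ)/def2-SVP in the gas phase, in electronic energy, above the separated molecules. A change of basis set brings a 17.7 kcal/mol barrier at B3LYP/6-31G(d)//B3LYP-D3(BJ)/def2-SVP in the gas phase, in electronic energy, above the separated molecules. A change of both functional and basis set leads to a 14.8 kcal/mol barrier at ωB97X-D/6-311+G(d,p)//B3LYP-D3(BJ)/def2-SVP in the gas phase, in electronic energy, above the separated molecules.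

The same structures also carry the energy of the whole step. The level of the geometry gives a -39.0 kcal/mol reaction energy at B3LYP-D3(BJ)/def2-SVP in the gas phase, in electronic energy, between the separate, relaxed molecules of the two sides. In the same sequence, the single points begin with a -31.4 kcal/mol reaction energy at B3LYP/def2-SVP//B3LYP-D3(BJ)/def2-SVP in the gas phase, in electronic energy, between the separate, relaxed molecules of the two sides. Then comes a -31.6 kcal/mol reaction energy at B3LYP/6-31G(d)//B3LYP-D3(BJ)/def2-SVP in the gas phase, in electronic energy, between the separate, relaxed molecules of the two sides. The last of the three gives a -41.9 kcal/mol reaction energy at ωB97X-D/6-311+G(d,p)//B3LYP-D3(BJ)/def2-SVP in the gas phase, in electronic energy, between the separate, relaxed molecules of the two sides.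

How far does each barrier stand from the one at the level of the geometry? Taking the levels in the same sequence, at B3LYP-D3(BJ)/def2-SVP, in electronic energy, the D3(BJ) dispersion term lowers the barrier, counted from the separated molecules, by 7.3 kcal/mol. Next, from B3LYP-D3(BJ)/def2-SVP to B3LYP/6-31G(d)//B3LYP-D3(BJ)/def2-SVP the barrier, counted from the separated molecules, rises by 6.7 kcal/mol; both barriers are in electronic energy in the gas phase. Finally, from B3LYP-D3(BJ)/def2-SVP to ωB97X-D/6-311+G(d,p)//B3LYP-D3(BJ)/def2-SVP the barrier, counted from the separated molecules, rises by 3.8 kcal/mol; both barriers are in electronic energy in the gas phase.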